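`COC(=O)C[C:8]#[N+:7][S-:4].C1CC1[CH:6]=[CH2:1]`

Next to C8, the reacting carbon at one end of the nitrile sulfide `COC(=O)CC#[N+][S-]`, stands a methylene group that carries a methyl ester, and on C6, one reacting carbon of the alkene `C=CC1CC1`, there is a cyclopropyl group. The product is `COC(=O)CC1=NS[C@H](C2CC2)C1`. With labels on the reacting atoms, the step is `COC(=O)C[C:8]#[N+:7][S-:4].C1CC1[CH:6]=[CH2:1]>>COC(=O)C[C:8]1=[N:7][S:4][C@H:6](C2CC2)[CH2:1]1`. As drawn, from left to right, this step is a 1,3-dipolar cycloaddition of a nitrile sulfide to an alkene. On the left, C8 is triply bonded to N7, which bears a formal positive charge, and N7 is bonded to S4, which bears a formal negative charge. C8 and S4 are the two atoms of this molecule that react. In the alkene, C6 bears one hydrogen, and C1 is a methylene end with two hydrogens. The right side holds one neutral molecule. Two bonds form, C8-C1 and S4-C6, and these join the two molecules into a five-membered ring of C8, N7, S4, C6 and C1. C1-C6 drops to a single bond. C8-N7 is drawn as a double bond in the ring, and both formal charges are gone. C6 carries S4, C1, the cyclopropyl group and one hydrogen, and it is drawn as a stereocentre with one definite configuration. A reaction energy is the difference between the separate, relaxed molecules of the two sides; all energies are electronic energies in the gas phase; one set of geometries, optimised at B3LYP-D3(BJ)/def2-SVP, serves both levels. At B3LYP/def2-SVP this step's reaction energy is -41.2 kcal/mol; at B3LYP-D3(BJ)/def2-SVP it is -49.8 kcal/mol; the shift is -8.6 kcal/mol. Over 792 counted steps of this class, the shift has its median at -10.1 kcal/mol; -11.9 kcal/mol to -8.1 kcal/mol holds eight of ten; this step, one of those counted, lies inside that span. For a further step of this class, the estimate of the reaction energy at B3LYP-D3(BJ)/def2-SVP is the value at B3LYP/def2-SVP less 10.1 kcal/mol, with a margin of 2.0 kcal/mol, as far as that span reaches from the median; what the margin covers is the shift's spread among the counted steps, not the error of either level. Worked on this step, -41.2 kcal/mol less 10.1 kcal/mol makes -51.3 kcal/mol, against -49.8 kcal/mol at B3LYP-D3(BJ)/def2-SVP, a gap of 1.5 kcal/mol, inside the margin.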